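Two bonds have to be made in `C[C:8]#[N+:1][CH2-:4].C[C:6](C1CC1)=[CH2:2]>>C[C:8]1=[N:1][CH2:4][C@@:6](C)(C2CC2)[CH2:2]1`: C8-C2 forms and C4-C6 forms. C2-C6 drops to a single bond and C8-N1 drops from a triple to a double bond in the same step.

Take the structures one at a time, and keep the labels in view. On the left you have `C[C:8]#[N+:1][CH2-:4]`. Read along it: C8 carries a methyl group, C8 is bonded to N1, and N1 is bonded to the methylene carbon C4. N1 carries the formal plus charge and C4 the formal minus charge. Your second partner is `C[C:6](C1CC1)=[CH2:2]`. There C6 carries a methyl group and a cyclopropyl ring, and C6 is double-bonded to the terminal methylene carbon C2.

So C8 and C4 are the two ends of a chain of three atoms, and C2 and C6 are the two ends of the double bond. Join C8 to C2 and C4 to C6, and you close a ring through C8, N1, C4, C6 and C2. The product, `C[C:8]1=[N:1][CH2:4][C@@:6](C)(C2CC2)[CH2:2]1`, has a five-membered ring, and you can count it off yourself. C6 now has four carbon neighbours: the methyl group, the cyclopropyl ring, C4 and C2.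

The step drawn here, read from left to right, is a 1,3-dipolar cycloaddition of a nitrile ylide to an alkene.

Two conventions for what comes next. Barriers are counted from the complex of the two partners; unless something else is named they are given in electronic energy, in the gas phase, at B3LYP-D3(BJ)/def2-SVP. Charges are IAO charges and bond orders are Wiberg bond orders in the IAO basis.

Now follow the step from the reactant end. Where does the transition state lie? The transition state comes at 38% of the stretch of the path in which the bonds change. How high is it? The calculation finds a 10.5 kcal/mol barrier in electronic energy above the complex of the two partners at B3LYP-D3(BJ)/def2-SVP in the gas phase. Beside it stands a 12.7 kcal/mol barrier in electronic energy above the complex of the two partners at ωB97M-V/def2-TZVP//B3LYP-D3(BJ)/def2-SVP in the gas phase.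

How far have the bond changes come at that point? Judged by how far the bond changes have come at the transition state, 24% on average (under 40% early, over 60% late), the transition state is early; the per cent of the stretch says where it lies on the way, which is another measure. And which of the two new bonds has come further there? At the transition state, C8-C2 and C4-C6 are about equally far along. Do C8-C2 and C4-C6 change together along the path, or one after the other? Along the path C8-C2 and C4-C6 change together.

Next, put your finger on C8 and C2, then on C4 and C6. At 51% of the stretch of the path in which the bonds change the electronic energy at B3LYP-D3(BJ)/def2-SVP in the gas phase is 8.3 kcal/mol above the complex of the two partners, with C8-C2 at 2.27 Å (bond order 0.41), C4-C6 at 2.35 Å (0.39). Stay with the same two pairs of atoms, C8 with C2 and C4 with C6. At 97% of that stretch the energy is -44.7 kcal/mol, with C8-C2 at 1.72 Å (bond order 0.93), C4-C6 at 1.72 Å (0.90).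

Note that at 97% of that stretch the path is not yet at its end: the energy there lies 20.1 kcal/mol above the minimum at the product end of the path. Over the step as a whole, the calculation gives a reaction energy in electronic energy between the minima at the two ends of the path at B3LYP-D3(BJ)/def2-SVP in the gas phase that comes to -64.8 kcal/mol. This step's reaction energy is better taken from ωB97M-V/def2-TZVP, which on the same geometries gives -72.9 kcal/mol.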